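Question: for the addition of `C=[CH:2][OH:3]` to `C[C:9](C)=[CH:1]N`, giving `C=[CH:2][C:9](C)(C)[C@H:1](N)[OH:3]`, what do the structures let one foresee about the barrier and the saddle point, and what does the calculation give?

The forecaster thought at once of a ring of four reacting atoms, C1, C9, C2 and O3, and it reasoned that such an addition of a sigma bond to a pi bond would have no easy orbital option. A very high barrier was therefore expected. The forecaster argued that the bond from the vinyl carbon to the oxygen should be strong, since it expected the oxygen lone pair to reinforce it. It reasoned that a hydroxyl group should be a poor migrating group. The forecaster judged that the amino group could support positive charge at C1, which should suit the approach of O3. It thought that the same group would make C9 a nucleophilic site, but it assumed that C2 would be a poor electrophile. The forecaster pictured the hydroxyl group as largely detached from C2 and sitting between C2 and C1. Both oxygen distances were expected to lie beyond ordinary single-bond lengths. The forecaster reasoned that the two would be stretched to a like degree, so that the transition state should be central.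

What the drawn structures themselves show is this. C9-C2 forms and C1-O3 forms, while C2-O3 breaks. In the reactant C9 and C1 share a double bond, with two methyl groups on C9 and the amino group on C1. In the product C9 has four carbon neighbours, and C1 bears the amino group, the hydroxyl group and one hydrogen. The vinyl group of the enol stays a vinyl group in the product, now attached through C2 to C9.

The RGD1 data set gives the saddle point and the energies: electronic energies at B3LYP-D3/TZVP in the gas phase, each side as the set optimised it, each molecule on its own. Ours, on the set's geometries, are the bond orders (Wiberg, IAO basis) and the IAO charges, at B3LYP-D3(BJ)/def2-SVP. The set assigned the saddle point to this reaction with a trained classifier, and it reports no path followed from it at a DFT level.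

The geometry of the four-membered ring comes before the energies. For the new carbon-oxygen contact the optimised saddle point has a C1-O3 distance of 2.13 Å at the transition state. On this length, the forecast of 2.10 Å for C1-O3 is 0.03 Å shorter than the calculated value and counts as a hit. The old carbon-oxygen bond is the next to ask about, and here the structure shows a C2-O3 distance of 1.68 Å. The forecast of 1.95 Å for C2-O3 is 0.27 Å longer than the calculated value. The two oxygen distances are thus less alike than the forecaster expected, with C1-O3 the more stretched. The third side of the ring, the new carbon-carbon bond, appears with a C9-C2 distance of 1.60 Å, and the bond orders add a bond order of 0.85 for C9-C2. The fourth side, the former double bond of the enamine, has a bond order of 1.05 for C9-C1.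

How far has each bond come in bond order? For the carbon-carbon bond, C9-C2 has made 86% of its change in bond order. For the two bonds at oxygen, C1-O3 has made 29% of its change in bond order, and C2-O3 has made 46% of its change in bond order. Setting the carbon-carbon bond against each of these: C9-C2 is further along than C1-O3 at the transition state, and at the transition state, C2-O3 is less advanced than C9-C2. The shares can also be averaged: on average the three forming and breaking bonds stand at 54% of their change in bond order at the transition state. As to where the saddle point stands between the two sides, the blind forecast that the transition state would be central holds: the transition state is central.

Now the energies. The product side comes out with a -20.1 kcal/mol reaction energy. For the back reaction the data set has a reverse barrier of 70.0 kcal/mol above the product. In the forward direction the calculation gives a barrier of 49.9 kcal/mol above the separate reactants. Concerning this height, the blind forecast of 75.0 kcal/mol for the barrier lies 25.1 kcal/mol over the calculated value.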